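The bonds to make and break stand in `CC[S+:6]([CH2:4][CH3:7])[CH-:1]c1cc(F)cc(F)c1>>[CH2:7]=[CH2:4].CC[S:6][CH2:1]c1cc(F)cc(F)c1`: H7-C1 forms, H7-C7 breaks and C4-S6 breaks. We read the left side slowly. S6 carries a formal positive charge, and C1, bonded to it, carries a formal negative one. C1 bears one hydrogen and the difluorophenyl ring. S6 bears C1 and two ethyl groups, and only one of these groups takes part: the one with C4 bonded to S6 and C7 at its methyl end. Walking along the chain, we pass from C1 to S6, from S6 to C4, from C4 to C7, and from C7 to H7. H7 and the atom that receives it are the two ends of that chain.

Now the right side. With H7 gone from C7 and S6 gone from C4, C7-C4 rises to a double bond, and we have the alkene `C=C`. S6 keeps C1 and the other ethyl group, C1 now has two hydrogens, and the sulfide `CCSCc1cc(F)cc(F)c1` has no formal charges left. The step drawn here, read from left to right, is an alpha',beta elimination of a free sulfonium ylide over five centres, the ylide carbon taking the beta hydrogen, giving an alkene and a sulfide.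

How high is the saddle point between these two sides? And how far does that number differ from one level of theory to another?

The saddle point and the minima on both sides are optimised at B3LYP-D3(BJ)/def2-SVP, and every other level we look at is a single point on those geometries. The setting, unless another is named: electronic energy, B3LYP-D3(BJ)/def2-SVP, the gas phase, with a barrier measured from the reactant at its lowest located minimum.

We take the shifts before the barriers, and we start with one functional and one basis set. Going from B3LYP-D3(BJ)/def2-SVP to ωB97X-D/6-311+G(d,p)//B3LYP-D3(BJ)/def2-SVP, in electronic energy in the gas phase, raises the barrier, counted from the reactant at its lowest located minimum, by 5.4 kcal/mol. Now we keep that functional and take the other basis set. Going from B3LYP-D3(BJ)/def2-SVP to ωB97X-D/def2-TZVP//B3LYP-D3(BJ)/def2-SVP, in electronic energy in the gas phase, raises the barrier, counted from the reactant at its lowest located minimum, by 9.3 kcal/mol. Then we keep that basis set and take the other functional. Going from B3LYP-D3(BJ)/def2-SVP to ωB97M-V/def2-TZVP//B3LYP-D3(BJ)/def2-SVP, in electronic energy in the gas phase, raises the barrier, counted from the reactant at its lowest located minimum, by 9.9 kcal/mol.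

Now the barriers themselves, in the same order, beginning with the level of the geometries. The calculation finds a barrier that comes to 14.7 kcal/mol in electronic energy above the reactant at its lowest located minimum at B3LYP-D3(BJ)/def2-SVP in the gas phase. Then we write down a barrier that comes to 20.1 kcal/mol in electronic energy above the reactant at its lowest located minimum at ωB97X-D/6-311+G(d,p)//B3LYP-D3(BJ)/def2-SVP in the gas phase. Next comes a barrier that comes to 24.0 kcal/mol in electronic energy above the reactant at its lowest located minimum at ωB97X-D/def2-TZVP//B3LYP-D3(BJ)/def2-SVP in the gas phase. The board's last barrier is a barrier that comes to 24.6 kcal/mol in electronic energy above the reactant at its lowest located minimum at ωB97M-V/def2-TZVP//B3LYP-D3(BJ)/def2-SVP in the gas phase.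

What about the step as a whole, from the ylide to the alkene and the sulfide? Its computed balance starts with a reaction energy of -17.7 kcal/mol in electronic energy between the separate, relaxed molecules of the two sides at B3LYP-D3(BJ)/def2-SVP in the gas phase. Then we write down a reaction energy of -22.2 kcal/mol in electronic energy between the separate, relaxed molecules of the two sides at ωB97X-D/6-311+G(d,p)//B3LYP-D3(BJ)/def2-SVP in the gas phase. Next comes a reaction energy of -17.1 kcal/mol in electronic energy between the separate, relaxed molecules of the two sides at ωB97X-D/def2-TZVP//B3LYP-D3(BJ)/def2-SVP in the gas phase. We close the board with a reaction energy of -17.4 kcal/mol in electronic energy between the separate, relaxed molecules of the two sides at ωB97M-V/def2-TZVP//B3LYP-D3(BJ)/def2-SVP in the gas phase.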